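Let us start with what the forecaster has in front of it, and what is hidden from it. It sees the drawn chain `O=[CH:6][CH2:5][CH2:7][CH:3]=O`, the two products `[CH2:5]=[CH2:7]` and `O=[CH:6][CH:3]=O`, and the list of bonds that change. It sees no energy, no distance and no geometry of any kind.

We can read the same things off the board. C3 and C6 are the two aldehyde carbons, C7 and C5 the two methylene carbons between them. C3-C6 forms. C3-C7 breaks and C5-C6 breaks. C5 and C7 then leave as the two-carbon alkene, and the two aldehyde carbons stay joined to each other in the dialdehyde. The reacting atoms form a ring of four atoms at the saddle point.

Now the forecast. The forecaster reasoned that an exchange of single bonds across four carbons would have no easy route in one go, so the cost should be very large. It reasoned that no feature of the chain or of the products would ease this. It thought that the carbonyl groups might let some radical character at C3 and C6 spread onto oxygen, so that the barrier should come out somewhat under that of an all-hydrocarbon analogue. The forecaster judged from the symmetric drawing that the two breaking bonds should stretch alike, and it expected one and the same length for both. It expected a saddle point midway between chain and fragments, with the old bonds not yet gone and the new one not yet made.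

We turn to the geometry of the optimised saddle point, and we take the two breaking bonds one at a time. The chain starts with C3-C7 at 1.51 Å at the reactant end of the path and C5-C6 at 1.51 Å. At the top of the path we find C3-C7 at 1.74 Å at the transition state. The forecast of 2.15 Å for C3-C7 came out 0.41 Å too long. The partner bond on the other side of the ring stands as C5-C6 at 2.19 Å. For this one, the forecast of 2.15 Å for C5-C6 came out 0.04 Å too short, which counts as a hit. The closing contact completes the ring, with C3-C6 at 1.79 Å.

How far has each bond come? A word on terms: by bond order is meant the Wiberg bond order in the IAO basis, by charge the IAO charge, at B3LYP-D3(BJ)/def2-SVP. Going round the ring, C3-C6 has covered 60% of the way to its product bond order at the transition state, and C3-C7 has covered 39% of the way to its product bond order. On the remaining side, C5-C6 has covered 77% of the way to its product bond order. We also note a bond order of 1.24 for C7-C5. Over the ring as a whole, on average the three forming and breaking bonds stand at 58% of their change in bond order. On where the saddle point sits, the blind forecast that the transition state would be central holds: the saddle point is central.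

That leaves the height of the climb. Our convention for it: what follows is electronic energy at ωB97M-V/def2-TZVP on geometries from B3LYP-D3(BJ)/def2-SVP in the gas phase wherever nothing else is named, with each barrier counted from the minimum at the reactant end of the path. Two of the methods yield an 87.1 kcal/mol barrier in electronic energy above the minimum at the reactant end of the path at B3LYP-D3(BJ)/def2-SVP in the gas phase and an 86.1 kcal/mol barrier in electronic energy above the minimum at the reactant end of the path at M06-2X/def2-TZVP//B3LYP-D3(BJ)/def2-SVP in the gas phase. The third method returns an 87.8 kcal/mol barrier in electronic energy above the minimum at the reactant end of the path at ωB97M-V/def2-TZVP//B3LYP-D3(BJ)/def2-SVP in the gas phase. The blind forecast of 78.0 kcal/mol for the barrier in electronic energy above the minimum at the reactant end of the path at ωB97M-V/def2-TZVP//B3LYP-D3(BJ)/def2-SVP in the gas phase came out 9.8 kcal/mol too low.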